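Student: Which bonds have to be made and broken in `CC(=O)[CH:5]=[N+:7]=[N-:1].COC[C:6](C)=[S:3]>>COC[C@@:6]1(C)[N:1]=[N:7][C@@H:5](C(C)=O)[S:3]1`?

Tutor: Two bonds form, C5-S3 and N1-C6. The step drawn here, read from left to right, is a 1,3-dipolar cycloaddition of a diazo compound to a thiocarbonyl group. In the diazo compound, C5 carries one hydrogen and an acetyl group and is doubly bonded to N7, which is doubly bonded in turn to N1; N7 has the formal positive charge and N1 the formal negative one. In the thiocarbonyl partner, C6 is doubly bonded to S3 and carries a methyl group and a methoxymethyl group. C5-N7 drops to a single bond, and S3-C6 drops to a single bond. The product has no formal charges. It is a five-membered ring, with its atoms in the order C5, N7, N1, C6, S3. In that ring, C5 and C6 are stereocentres, each drawn with a defined configuration. As its zero a barrier has the separated molecules; the structures are the gas-phase ones throughout, and a solvent model is laid on them in single-point calculations; one level serves throughout, B3LYP-D3(BJ)/def2-SVP, and the energies are electronic. This step has a barrier of 5.0 kcal/mol in a conductor-like polarizable continuum model of acetonitrile and one of 4.6 kcal/mol in the SMD (solvation model based on density) continuum model of acetonitrile; the shift with the change of model is -0.4 kcal/mol. Looking at all 48 counted steps of this class, the same change of model shifts the barrier by -0.6 kcal/mol in the median, and by -0.9 kcal/mol to -0.1 kcal/mol in eight of ten; this step belongs to those counted and lies within that span. When a further step of the class is taken up, the estimate of the barrier in the SMD model of acetonitrile is the value in the conductor-like model of acetonitrile less 0.6 kcal/mol, plus or minus 0.5 kcal/mol, the span's greatest distance from the median; what the margin covers is the shift's spread among the counted steps, not a model's error; the margin of this class is larger than half of its median shift (0.5 kcal/mol against 0.6 kcal/mol): in eight of ten counted steps the barrier shifts the same way, by -0.9 kcal/mol at one end and -0.1 kcal/mol at the other. Worked through for this step, 5.0 kcal/mol less 0.6 kcal/mol equals 4.4 kcal/mol, beside 4.6 kcal/mol computed in the SMD model of acetonitrile, so that 0.2 kcal/mol lies between the two, inside the margin; the barrier in the conductor-like model of acetonitrile, left as it is, lies 0.4 kcal/mol from the value computed in the SMD model of acetonitrile.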